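The forecaster thought of an exchange of two hydrogens between two carbon-oxygen groups on seeing `N[C:3](N[CH2:7][OH:1])=[O:8]>>N[CH:3](N[CH:7]=[O:1])[OH:8]`.

What has to move? C3 begins as the carbonyl carbon of a urea and carries two nitrogens: one is an amino group, and the other links C3 to C7. C7 carries H7, a second hydrogen and O1, and O1 carries H1. In the drawn product, the former H7 sits on C3 and the former H1 sits on O8. C3-H7 and O8-H1 form, while C7-H7 and O1-H1 break. C7-O1 rises to a double bond, and C3-O8 drops to a single bond. C7 ends as the carbon of a formyl group, and C3 ends with two nitrogens, a hydroxyl group and the former H7. The six atoms C3, H7, C7, O1, H1 and O8 form a ring at the transition state.

What should the climb cost? The forecaster reasoned that the shift of H7 across that single nitrogen would force the migrating hydrogen into a strongly bent position. The flat urea carbon should also have to pyramidalise. The relay of H1 between the oxygens was expected to be comfortable, but it would have to run while the urea lost the stabilisation of its carbonyl. The forecaster argued that the two nitrogens would make C3 a poor acceptor for H7. The product should therefore lie uphill. Both the bent shift and that uphill product should push the barrier up.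

What should the saddle point look like? An uphill product should give a transition state that resembles it. H1 was expected to stand somewhat past the midpoint between the two oxygens and to leave O8-H1 slightly shorter than O1-H1. The forecaster concluded that the transition state would be late.

Now the calculation, and first the energy of the two ends. Energies are given in electronic energy at ωB97M-V/def2-TZVP//B3LYP-D3(BJ)/def2-SVP in the gas phase, unless something else is named, and a barrier is counted from the minimum at the reactant end of the path. Between those ends the calculation places a reaction energy of 15.1 kcal/mol in electronic energy between the minima at the two ends of the path at ωB97M-V/def2-TZVP//B3LYP-D3(BJ)/def2-SVP in the gas phase.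

How high is the saddle point? For the climb itself, the barrier in electronic energy above the minimum at the reactant end of the path in the gas phase, always with the saddle point and the minima on both sides as optimised at B3LYP-D3(BJ)/def2-SVP, comes to 70.2 kcal/mol at B3LYP-D3(BJ)/def2-SVP, 74.5 kcal/mol at M06-2X/def2-TZVP and 72.8 kcal/mol at ωB97M-V/def2-TZVP. The blind forecast of 63.0 kcal/mol for the barrier in electronic energy above the minimum at the reactant end of the path at ωB97M-V/def2-TZVP//B3LYP-D3(BJ)/def2-SVP in the gas phase came out 9.8 kcal/mol too low.

Where does H1 stand at the saddle point? The reactant end of the path has O1-H1 measuring 0.97 Å at the reactant end of the path. The optimised saddle point has O1-H1 measuring 1.70 Å at the transition state; the forecast of 1.25 Å for O1-H1 came out 0.45 Å too short.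

The side of O8 comes next. The product end of the path has O8-H1 measuring 0.97 Å at the product end of the path. At the saddle point the computed structure has O8-H1 measuring 1.01 Å at the transition state. The forecast of 1.15 Å for O8-H1 came out 0.14 Å too long.

And H7, on its way from C7 to C3? The reactant end of the path has C7-H7 measuring 1.10 Å at the reactant end of the path. The saddle point has C7-H7 measuring 1.41 Å at the transition state and C3-H7 measuring 1.54 Å. The product end of the path has C3-H7 measuring 1.12 Å at the product end of the path.

Which atoms take part in the motion across the saddle point? The structure carries a single imaginary frequency of 1147i cm-1. C3-H7 makes up 53% of the stretching of the four forming and breaking bonds in the imaginary mode, and C7-H7 makes up 42% of the stretching of the four forming and breaking bonds in the imaginary mode. O1-H1 makes up 4% of the stretching of the four forming and breaking bonds in the imaginary mode, and O8-H1 makes up 1% of the stretching of the four forming and breaking bonds in the imaginary mode.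

What happens to the charges around H7? Bond orders are Wiberg bond orders in the IAO basis and charges are IAO charges, at B3LYP-D3(BJ)/def2-SVP. H7 carries a charge of 0.13 e on H7 at the reactant end of the path and then a charge of -0.01 e on H7 at the transition state. Its starting carbon, C7, carries a charge of 0.07 e on C7 at the reactant end of the path and then a charge of 0.22 e on C7 at the transition state.

How far has each bond come? On the side of H1, O1-H1 stands at 83% of its change in bond order, and O8-H1 stands at 82% of its change in bond order. For the two bonds to H7, C7-H7 stands at 51% of its change in bond order, and C3-H7 stands at 39% of its change in bond order. The remaining pair in the ring has a bond order of 1.50 for C7-O1 and a bond order of 1.13 for C3-O8. Over the whole ring, the four forming and breaking bonds have made 64% of their change in bond order on average. Along the path the bonds change in one stage. The blind forecast that the transition state would be late holds: this is a late transition state.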